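`c1ccc([C:5]2=[CH:2][CH:1]=[CH:6][C@H:8]2[SiH3:7])nc1>>c1ccc([C:5]2([SiH3:7])[CH:8]=[CH:6][CH:1]=[CH:2]2)nc1`

`CO[C:5]1=[CH:2][CH:1]=[CH:6][C@@H:8]1[SiH3:7]>>CO[C:5]1([SiH3:7])[CH:2]=[CH:1][CH:6]=[CH:8]1`

As drawn, from left to right, either reaction is a [1,5]-sigmatropic shift of a silyl group around a cyclopentadiene ring.

Both reactions share one frame: a cyclopentadiene, a five-membered carbon ring with two double bonds and one saturated ring carbon, which bears a hydrogen and a silyl group. In the labelled drawings, that saturated carbon is C8, the silicon is Si7, and the double bonds of the reactant are C5-C2 and C1-C6. In the 2-pyridyl member and the methoxy member alike, Si7-C5 forms and Si7-C8 breaks, which carries the silyl group from C8 to its ring neighbour C5. Around the ring, C5-C2 drops to a single bond, C1-C6 drops to a single bond, C8-C6 rises to a double bond and C2-C1 rises to a double bond. The changed group stands on C5: a 2-pyridyl ring, bonded through the carbon next to its nitrogen, in the 2-pyridyl member, and a methoxy group, bonded through oxygen, in the methoxy member. C5 is the atom that gains the bond to silicon, and it is the ring neighbour of C8. Each product is again a cyclopentadiene, now with C5 as its saturated ring carbon, bearing both the silyl group and the changed group, while C8 keeps its hydrogen.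

A gap is called only where it is larger than 1.0 kcal/mol; all barriers here are electronic energies from one level, B3LYP-D3(BJ)/def2-SVP; each structure is the one optimised in the gas phase, with the solvent model added by a single-point calculation; either member's barrier starts from the reactant at its lowest located minimum. The barriers in the gas phase are 18.1 kcal/mol for the 2-pyridyl member and 20.9 kcal/mol for the methoxy member; the gap is 2.8 kcal/mol, and the lower barrier is the 2-pyridyl member's. In a conductor-like polarizable continuum model of acetonitrile the barrier is 17.4 kcal/mol for the 2-pyridyl member and 20.9 kcal/mol for the methoxy member: the 2-pyridyl member has the lower barrier, by 3.5 kcal/mol. The 2-pyridyl member's barrier moves by -0.7 kcal/mol from the gas phase to the conductor-like model of acetonitrile, the methoxy member's by 0.0 kcal/mol: the gap (the methoxy member's barrier less the 2-pyridyl member's) goes from +2.8 kcal/mol to +3.5 kcal/mol and so moves by 0.7 kcal/mol. Taking the counted pairs of the class together, 132 pairs of 107 reactions, 0.1 kcal/mol is the median size of a barrier's move and 0.2 kcal/mol that of a gap's; eight of ten gaps move by 0.5 kcal/mol or less; the order that is called in the gas phase, in 98 pairs, stands in the conductor-like model of acetonitrile in 95, is turned round in none and is too close to call in 3; the count takes in this pair too. Where a further pair of the class comes in, carry the gap over from the gas phase to the conductor-like model of acetonitrile unchanged and allow 0.5 kcal/mol, which covers eight cases of ten; the barriers themselves move no further in this class: 0.1 kcal/mol in the median against 0.2 kcal/mol; these numbers leave aside how near the continuum model comes to the truth. Worked on this pair: a move of 0.7 kcal/mol, beyond the allowance of 0.5 kcal/mol; the order of the two holds, with the 2-pyridyl member the lower in the gas phase as in the conductor-like model of acetonitrile.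

How often such an estimate holds was counted on some computed cases of the class; for further cases it may hold less often.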